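How high is the barrier when one ring of this biaryl swings past the other? Here is the drawing: `c1c(OC)c([c:10]([c:2]([cH:6]1)-[c:4]1[c:8]([O:5][S:7](=O)(C(F)(F)F)=O)cc2c(C)cc(=O)oc2[cH:1]1)[O:9]C)OC`. The source of the energies and geometries is OrbMol v2 (a neural network potential). The moving part is C4-C2, the bond joining the coumarin-type ring to the ring carrying three methoxy groups. What happens here is the passage of two linked aromatic rings through a common plane. The coumarin-type ring holds a sulfonate ester, with O5 bonded to C8 and to S7, and the other ring holds its flanking methoxy group through O9. Of the four atoms beside the axis, C1 bears a hydrogen, C8 bears a sulfonate ester oxygen, C6 bears a hydrogen and C10 bears a methoxy group. In the flat form C8 lines up with C6, and C1 with C10.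

The forecaster looked at the substituents flanking the bond and judged this a doubly ortho-substituted biaryl, one that ought to sit strongly twisted yet rotate fairly easily. This flat passage seemed the easier of the two, as it set the substituted positions on opposite sides and traded one oxygen-to-oxygen clash for a pair of oxygen-to-hydrogen contacts, O5 against H6 and O9 against H1. The forecaster reasoned that the large sulfonyl group could swing perpendicular to its ring and that the methyl on O9 could point away, although the neighbouring methoxy group limited that escape by buttressing. The cost, in this thinking, lay in widened angles at the central bond, some ring bending and lost relaxation. Gained conjugation, electron donation from the rich ring toward the poor one and weak hydrogen-to-oxygen contacts were taken to repay only a little of it. That reasoning pointed to a fairly gentle barrier and to a resting form well twisted but short of perpendicular, perhaps opened a touch further by the sulfonate.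

The calculation then gave its answer. Energies are gas-phase electronic energy, counted from the starting minimum. The path demands a climb of 11.5 kcal/mol to the saddle point. The path was traced from one starting conformer. The guess for the barrier, 7.5 kcal/mol, was 4.0 kcal/mol too low.

Now for the shape along the path. The twist about C4-C2 moves from about 60° through 6° at the top of the barrier to about 50°. The guess for the twist at the start, 62°, lay about 2° too wide. At the top of the barrier the torsion angle C8-C4-C2-C10 comes to 174°. At the top of the barrier, where C8 meets C6, O5···H6 is down to 2.06 Å. Where C1 passes C10, H1···O9 closes to 1.97 Å at the top of the barrier. C8-O5 turns as well on the way. C4-C2 goes from 1.48 Å in the starting form to 1.50 Å at the top of the barrier and to 1.48 Å in the final form.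

The potential approximates ωB97M-V in def2-TZVPD. Start and end are drawn alike, with every bond intact. The end minus the start is 0.2 kcal/mol, too little to call one the lower. Only this passage was computed, not the one that brings C8 past C10.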